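Start with the groups on the reacting atoms in `C/[CH:7]=[N+:9](/C)[O-:3].C/[CH:4]=[CH:6]/CO>>C[C@H:7]1[N:9](C)[O:3][C@@H:4](C)[C@@H:6]1CO`. On the left, C7 carries a methyl group, N9 carries another, and O3 bears the negative formal charge. In the other partner, C4 carries a methyl group and C6 a hydroxymethyl group. What has to happen? Two bonds form, C7-C6 and O3-C4, and a ring of five atoms closes through C7, N9, O3, C4 and C6.

The step drawn here, read from left to right, is a 1,3-dipolar cycloaddition of a nitrone to an alkene.

What would you guess from the drawing alone? The forecaster reasoned that both partners were substituted at the reacting atoms and that the alkene had no electron-withdrawing group to activate it. The forecaster pictured a transition state with both forming bonds long. The forecaster argued that these features should make the step a demanding one. For the energy of the whole step, the forecaster thought that trading the two pi systems for two new sigma bonds should release a great deal. It expected the new ring and its three adjacent substituents to give some of that back.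

So how high is the climb? The setting, unless another is named: electronic energy, ωB97M-V/def2-TZVP//B3LYP-D3(BJ)/def2-SVP, the gas phase, with a barrier measured from the separated molecules. For this saddle point the calculation gives a barrier of 16.5 kcal/mol above the separated molecules, in electronic energy at ωB97M-V/def2-TZVP//B3LYP-D3(BJ)/def2-SVP in the gas phase. The blind forecast of 14.0 kcal/mol for the barrier in electronic energy above the separated molecules at ωB97M-V/def2-TZVP//B3LYP-D3(BJ)/def2-SVP in the gas phase turned out 2.5 kcal/mol too low.

That is one number among several for the same saddle point. Add zero-point energy and you arrive at a barrier of 18.5 kcal/mol above the separated molecules, in electronic energy with zero-point energy at ωB97M-V/def2-TZVP//B3LYP-D3(BJ)/def2-SVP in the gas phase.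

The enthalpy of activation is the heat taken up, at constant pressure, in going from the reactants to the transition state. For that quantity you read a barrier of 17.5 kcal/mol above the separated molecules, in enthalpy at ωB97M-V/def2-TZVP//B3LYP-D3(BJ)/def2-SVP in the gas phase.

Move on to free energy and you meet a barrier of 32.1 kcal/mol above the separated molecules, in free energy (harmonic, 1 atm) at ωB97M-V/def2-TZVP//B3LYP-D3(BJ)/def2-SVP in the gas phase. Treat the low modes after Grimme and you have a barrier of 32.3 kcal/mol above the separated molecules, in free energy (low modes after Grimme, 1 atm) at ωB97M-V/def2-TZVP//B3LYP-D3(BJ)/def2-SVP in the gas phase.

What about the standard state? Change it and the harmonic treatment comes to a barrier of 30.2 kcal/mol above the separated molecules, in free energy (harmonic, 1 M) at ωB97M-V/def2-TZVP//B3LYP-D3(BJ)/def2-SVP in the gas phase. The Grimme treatment on that same footing comes to a barrier of 30.4 kcal/mol above the separated molecules, in free energy (low modes after Grimme, 1 M) at ωB97M-V/def2-TZVP//B3LYP-D3(BJ)/def2-SVP in the gas phase.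

Where do you begin the count? The two partners can also meet in a complex. Counted from there, the saddle point stands at a barrier of 23.1 kcal/mol above the complex of the two partners, in electronic energy at ωB97M-V/def2-TZVP//B3LYP-D3(BJ)/def2-SVP in the gas phase. In free energy the same zero gives a barrier of 27.2 kcal/mol above the complex of the two partners, in free energy (harmonic, 1 M) at ωB97M-V/def2-TZVP//B3LYP-D3(BJ)/def2-SVP in the gas phase. Counted from the complex of the two partners the barrier in electronic energy at B3LYP-D3(BJ)/def2-SVP in the gas phase is 9.9 kcal/mol higher than counted from the separated molecules. Keep basis-set superposition in mind: with a double-zeta basis, partners that sit close use each other's basis functions, so the complex and the saddle point both come out a few kcal/mol too low relative to the separated molecules.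

And where does the step lead? The path has a -25.9 kcal/mol reaction energy between the minima at the two ends of the path, in electronic energy at ωB97M-V/def2-TZVP//B3LYP-D3(BJ)/def2-SVP in the gas phase. The same path shows a -19.5 kcal/mol reaction energy between the minima at the two ends of the path, in electronic energy at B3LYP-D3(BJ)/def2-SVP in the gas phase. The step also has a -32.5 kcal/mol reaction energy between the separate, relaxed molecules of the two sides, in electronic energy at ωB97M-V/def2-TZVP//B3LYP-D3(BJ)/def2-SVP in the gas phase. The blind forecast of -30.0 kcal/mol for the reaction energy in electronic energy between the separate, relaxed molecules of the two sides at ωB97M-V/def2-TZVP//B3LYP-D3(BJ)/def2-SVP in the gas phase turned out 2.5 kcal/mol too high.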